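`O=c1o[cH:2][cH:7][cH:6][cH:4]1.C[C:5](C)=[CH2:8]>>C[C:5]1(C)[C@H:2]2OC(=O)[C@H:4]([CH:6]=[CH:7]2)[CH2:8]1`

`O=c1o[cH:2][cH:7][cH:6][cH:4]1.C[C:5](c1ccc(F)cc1)=[CH2:8]>>C[C@@:5]1(c2ccc(F)cc2)[C@H:2]2OC(=O)[C@H:4]([CH:6]=[CH:7]2)[CH2:8]1`

Read from left to right, both reactions drawn here are of one class: each is a Diels-Alder reaction of a 2-pyrone with an alkene.

One group separates the two structures: on C5 of the alkene, the methyl member has a methyl group and the 4-fluorophenyl member has a 4-fluorophenyl group. Everything else in the two starting drawings is shared. The partner in both is the same pyrone, a six-membered ring with one ring oxygen and a carbonyl carbon bonded to that oxygen. Going round from the oxygen, the ring runs C2, C7, C6, C4 and back to the carbonyl carbon, so C2 sits next to the oxygen and C4 next to the carbonyl carbon. The alkene joins C8, a methylene end, to C5, and C5 carries one methyl group in both members besides the changed group.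

In both reactions two bonds form, C4-C8 and C2-C5, and no bond breaks. Within the pyrone, C4-C6 and C7-C2 each drop to a single bond and C6-C7 rises to a double bond. C8-C5 drops to a single bond. The changed group sits directly on an atom that gains a bond: C5, the alkene end that bonds to C2. Its fluorine stands on the ring carbon opposite the one bonded to C5.

Each product is a bicyclic lactone. C2 and C4 are its bridgeheads, linked three ways: through C7 and C6, through C5 and C8, and through the ring oxygen and the carbonyl carbon.

Which barrier is the lower is said only for gaps over 1.0 kcal/mol; every barrier below is an electronic energy in the gas phase; a barrier means, for both members, the height above the separated molecules; both levels use one set of geometries, optimised at B3LYP-D3(BJ)/def2-SVP.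

The methyl member comes to a barrier of 18.5 kcal/mol at B3LYP-D3(BJ)/def2-SVP, the 4-fluorophenyl member to one of 16.4 kcal/mol; the gap is 2.1 kcal/mol, and the lower barrier is the 4-fluorophenyl member's.

At B3LYP-D3(BJ)/def2-TZVP one finds a barrier of 22.7 kcal/mol for the methyl member and of 20.9 kcal/mol for the 4-fluorophenyl member; the 4-fluorophenyl member's is the lower by 1.8 kcal/mol.

Set against B3LYP-D3(BJ)/def2-SVP, B3LYP-D3(BJ)/def2-TZVP moves the methyl member's barrier by +4.2 kcal/mol and the 4-fluorophenyl member's by +4.5 kcal/mol; with its sign, as the 4-fluorophenyl member's barrier less the methyl member's, the gap reads -2.1 kcal/mol and then -1.8 kcal/mol: a move of 0.3 kcal/mol.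

With 178 pairs of 125 reactions of this class counted, a barrier's move has a median size of 4.0 kcal/mol, a gap's move one of 0.4 kcal/mol, and eight of ten gaps move by no more than 0.9 kcal/mol; 128 of the pairs have a gap that is called at B3LYP-D3(BJ)/def2-SVP: at B3LYP-D3(BJ)/def2-TZVP the order is kept in 116 of these, turned round in 1 and too close to call in 11; this pair is among those counted.

Where a further pair of the class comes in, carry the gap over from B3LYP-D3(BJ)/def2-SVP to B3LYP-D3(BJ)/def2-TZVP unchanged and allow 0.9 kcal/mol, which covers eight cases of ten; a barrier by itself moves by 4.0 kcal/mol in the median, at least twice as far as a gap (0.4 kcal/mol); what is counted is what the change of level does to a pair's gap, not the error of either level.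

With 0.3 kcal/mol, the move of this pair's gap lies within the allowance of 0.9 kcal/mol; and the order stands: the lower barrier is the 4-fluorophenyl member's at B3LYP-D3(BJ)/def2-SVP and at B3LYP-D3(BJ)/def2-TZVP.

How often such an estimate holds was counted on some computed cases of the class; for further cases it may hold less often.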